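`Cc1nnc([S@@+]([O-])C[C:5](c2ccc(F)cc2)=[O:7])s1.[IrH+:4]<-1<-2<-3<-4<-5(<-[cH]6[cH]4[cH]3[cH]2[cH-]16)[N:1](CC[NH2:3]5)S(=O)(=O)C`

Start at the metal: H4 sits on Ir4, and N3, also bonded to Ir4, carries H3. Here is the step: `Cc1nnc([S@@+]([O-])C[C:5](c2ccc(F)cc2)=[O:7])s1.[IrH+:4]<-1<-2<-3<-4<-5(<-[cH]6[cH]4[cH]3[cH]2[cH-]16)[N:1](CC[NH2:3]5)S(=O)(=O)C>>Cc1nnc([S@@+]([O-])C[C@H:5](c2ccc(F)cc2)[OH:7])s1.[Ir+:4]1<-2<-3<-4<-5([NH:3]CC[N:1]1S(C)(=O)=O)<-[cH]1[cH]5[cH]4[cH]3[cH-]12`. The origin of both geometries and energies is OrbMol v2, which is a neural network potential. At the start Ir4 bears cyclopentadienyl and a mesylated ethylenediamine. The partner holds the ketone C5-O7, with a fluorophenyl ring on C5 and a methylene group leading to a sulfoxide on a methylthiadiazole ring. The sulfoxide sulfur is a stereocentre throughout, and the drawing makes C5 one too. The step is the reduction of a carbonyl group by an iridium hydride and the amine bound beside it. As the drawing has it, C5-H4 and O7-H3 form, and Ir4-H4 and N3-H3 break.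

Now what the drawing leaves open. What charge does the complex carry? The charges drawn on the metal and on its ring cancel, and the complex is neutral. Do the partners separate along the way? At the start and at the end the two drawn molecules lie together as one complex. Which way round does the ketone meet the metal? The aromatic ring on C5 faces the ring ligand of Ir4, and the opposite arrangement was not computed. Do hydride and proton travel in step? The hydride still bridges metal and carbon at the saddle point, nearer to carbon, while the proton is on the move.

On to the shape, hydride first. Ir4-H4 goes from 1.58 Å in the starting form to 1.96 Å at the top of the barrier. C5-H4 passes from 1.24 Å at the top of the barrier to 1.09 Å in the final form. Then the proton. N3-H3 is 1.02 Å in the starting form and 1.13 Å at the top of the barrier. In the final form O7-H3 stands at 0.97 Å. No length is given for O7-H3 at the saddle, where the method is less certain. How straight is the path of H3? The angle N3-H3-O7 measures 165° at the top of the barrier. What happens to the ketone? O7-C5 reads 1.32 Å at the top of the barrier, against 1.22 Å in the starting form and 1.41 Å in the final form. And the metal's grip on its nitrogens? Ir4-N3 is 2.15 Å in the starting form, 2.10 Å at the top of the barrier and 1.94 Å in the final form. In the starting form Ir4-N1 is 2.09 Å, at the top of the barrier 2.06 Å, in the final form 2.03 Å.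

Last, the energies. OrbMol v2 imitates ωB97M-V/def2-TZVPD; a small network trained at this level on like steps corrected its electronic energies. The electronic energies hold no zero-point energy, while a hydrogen moves in this step. The measure is gas-phase electronic energy, from the starting form. The step climbs a 21.1 kcal/mol barrier. A single conformer and arrangement of the partners was followed, and a lower one is not ruled out. The second minimum sits 4.2 kcal/mol above the first.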